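`C[Si](C)(C)[C@H:7]([O:2][CH:3]=[CH2:8])[CH:1]=[CH2:9]`

Student: When somebody quotes the barrier of this rearrangement, which number do they mean?

Tutor: Begin with the bonds. C8-C9 forms and O2-C7 breaks; these are the two bonds that have to be made and broken. Look at the starting material, `C[Si](C)(C)[C@H:7]([O:2][CH:3]=[CH2:8])[CH:1]=[CH2:9]`. C7 carries the trimethylsilyl group, the oxygen O2 and the vinyl group made of C1 and C9. O2 in turn carries a second vinyl group, C3 and C8. Trace the chain C9, C1, C7, O2, C3, C8, and the two methylene ends C9 and C8 are the ones that get joined. The reacting atoms form a ring of six at the transition state, and the calculation finds it in a boat shape. The remaining four bonds of the ring shift along. C3-O2 rises to a double bond, giving the aldehyde. C7-C1 rises to a double bond next to silicon. C8-C3 drops to a single bond, and C1-C9 drops to a single bond. The product is `C[Si](C)(C)/[CH:7]=[CH:1]/[CH2:9][CH2:8][CH:3]=[O:2]`.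

How high is the saddle point, and counted from where? A convention has to be fixed before any energy is named: barriers are counted from the reactant at its lowest located minimum; unless something else is named they are given in electronic energy, in the gas phase, at ωB97M-V/def2-TZVP//B3LYP-D3(BJ)/def2-SVP. With that settled, the calculation gives a barrier of 34.3 kcal/mol in electronic energy above the reactant at its lowest located minimum at ωB97M-V/def2-TZVP//B3LYP-D3(BJ)/def2-SVP in the gas phase.

What about the starting point of the count? The path that leads away from the saddle point has an end of its own on the starting side. For that starting point the calculation gives a barrier of 34.3 kcal/mol in electronic energy above the minimum at the reactant end of the path at ωB97M-V/def2-TZVP//B3LYP-D3(BJ)/def2-SVP in the gas phase.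

What does the same geometry give when the energy is evaluated by other methods? Set side by side, the same saddle point gives a barrier in electronic energy above the reactant at its lowest located minimum in the gas phase of 27.5 kcal/mol at B3LYP-D3(BJ)/def2-SVP, 37.5 kcal/mol at M06-2X/def2-SVP, 36.1 kcal/mol at M06-2X/def2-TZVP and 34.3 kcal/mol at ωB97M-V/def2-TZVP. Against the geometry's own method, going from B3LYP-D3(BJ)/def2-SVP to M06-2X/def2-SVP//B3LYP-D3(BJ)/def2-SVP, in electronic energy in the gas phase, raises the barrier by 10.0 kcal/mol. With the other basis set, going from B3LYP-D3(BJ)/def2-SVP to M06-2X/def2-TZVP//B3LYP-D3(BJ)/def2-SVP, in electronic energy in the gas phase, raises the barrier by 8.6 kcal/mol.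

Finally, what does a surrounding medium do to the number? According to the calculation, going from the gas phase to a conductor-like polarizable continuum model of toluene at B3LYP-D3(BJ)/def2-SVP, in electronic energy, moves the barrier by 0.4 kcal/mol, which counts as about the same. For the second medium, going from the gas phase to a conductor-like polarizable continuum model of acetonitrile at B3LYP-D3(BJ)/def2-SVP, in electronic energy, moves the barrier by 0.9 kcal/mol, which counts as about the same.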